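`CO[C:6]1=[C:4](F)[CH2:3][C:8](=O)[O:7][CH2:9]1`

How high is the barrier for this step, and which of the many quoted numbers counts as the barrier?

Start with the drawing. A six-membered ring holds an ester group and a carbon-carbon double bond. A methoxy group sits on C6 and a fluorine on C4, the two carbons of that double bond. The methylene carbon C3 lies between C4 and the carbonyl carbon C8, while the methylene carbon C9 lies between C6 and the ring oxygen O7. The step as drawn is `CO[C:6]1=[C:4](F)[CH2:3][C:8](=O)[O:7][CH2:9]1>>CO[C:6]([C:4](F)=[CH2:3])=[CH2:9].O=[C:8]=[O:7]`.

Reading left to right, C3-C8 breaks and C9-O7 breaks. C3-C4 rises to a double bond, C6-C9 rises to a double bond, and C4-C6 drops to a single bond. O7-C8 rises to a double bond, so C8 and O7 leave as carbon dioxide.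

The step drawn here, read from left to right, is a retro-hetero-Diels-Alder loss of carbon dioxide from a 3,6-dihydro-2-pyranone to a diene.

From the structures alone, the forecaster expected this loss to be hard. It reasoned that the saddle point must pay for stretching a carbon-carbon and a carbon-oxygen sigma bond at once. It expected the methoxy group and the fluorine to lower the barrier somewhat. For the balance of the two sides, the forecaster judged that two sigma bonds would be traded for two new pi bonds and a second carbonyl pi bond. It thought the substituted diene would gain some stabilisation. It still expected the electronic energy of the products to lie above that of the reactant.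

An energy needs a convention: unless something else is named, an energy here is an electronic energy at ωB97M-V/def2-TZVP on geometries from B3LYP-D3(BJ)/def2-SVP in the gas phase, and a barrier is counted from the reactant at its lowest located minimum. The calculation gives a 44.3 kcal/mol barrier in electronic energy above the reactant at its lowest located minimum at ωB97M-V/def2-TZVP//B3LYP-D3(BJ)/def2-SVP in the gas phase. The blind forecast of 42.0 kcal/mol for the barrier in electronic energy above the reactant at its lowest located minimum at ωB97M-V/def2-TZVP//B3LYP-D3(BJ)/def2-SVP in the gas phase was 2.3 kcal/mol too low.

Now climb the ladder of energies. Next in line stands a 41.9 kcal/mol barrier in electronic energy with zero-point energy above the reactant at its lowest located minimum at ωB97M-V/def2-TZVP//B3LYP-D3(BJ)/def2-SVP in the gas phase. Then comes a 41.8 kcal/mol barrier in enthalpy above the reactant at its lowest located minimum at ωB97M-V/def2-TZVP//B3LYP-D3(BJ)/def2-SVP in the gas phase.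

The free energy of activation is the difference in free energy between the saddle point and the reactant. For this saddle point the climb comes out as a 42.4 kcal/mol barrier in free energy (harmonic, 1 atm) above the reactant at its lowest located minimum at ωB97M-V/def2-TZVP//B3LYP-D3(BJ)/def2-SVP in the gas phase. A different treatment of the low modes leaves a 42.1 kcal/mol barrier in free energy (low modes after Grimme, 1 atm) above the reactant at its lowest located minimum at ωB97M-V/def2-TZVP//B3LYP-D3(BJ)/def2-SVP in the gas phase. The standard state is the last thing varied, and the two entries are a 42.4 kcal/mol barrier in free energy (harmonic, 1 M) above the reactant at its lowest located minimum at ωB97M-V/def2-TZVP//B3LYP-D3(BJ)/def2-SVP in the gas phase and a 42.1 kcal/mol barrier in free energy (low modes after Grimme, 1 M) above the reactant at its lowest located minimum at ωB97M-V/def2-TZVP//B3LYP-D3(BJ)/def2-SVP in the gas phase.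

What about the starting point? The path's own reactant end offers a second place to begin. Taken from there, the climb comes out as a 44.2 kcal/mol barrier in electronic energy above the minimum at the reactant end of the path at ωB97M-V/def2-TZVP//B3LYP-D3(BJ)/def2-SVP in the gas phase.

Last, where does the step lead? The calculation assigns it a -4.4 kcal/mol reaction energy in electronic energy between the minima at the two ends of the path at ωB97M-V/def2-TZVP//B3LYP-D3(BJ)/def2-SVP in the gas phase. A second figure for the same step is a -3.1 kcal/mol reaction energy in electronic energy between the minima at the two ends of the path at B3LYP-D3(BJ)/def2-SVP in the gas phase. A third is a -5.3 kcal/mol reaction energy in electronic energy between the separate, relaxed molecules of the two sides at ωB97M-V/def2-TZVP//B3LYP-D3(BJ)/def2-SVP in the gas phase. The blind forecast of 8.0 kcal/mol for the reaction energy in electronic energy between the separate, relaxed molecules of the two sides at ωB97M-V/def2-TZVP//B3LYP-D3(BJ)/def2-SVP in the gas phase was 13.3 kcal/mol too high.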